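Reading a drawing like this one, I start with what sits on the reacting atoms: `F[C:6]F.COC(=O)C[C:4](C)=[CH2:9]>>COC(=O)C[C@:4]1(C)[C:6](F)(F)[CH2:9]1`. The step drawn here, read from left to right, is an addition of a singlet carbene to an alkene (cyclopropanation). The left side holds two molecules. The smaller is difluorocarbene, `F[C:6]F`, a lone carbon, C6, that carries two fluorines and has two bonds in all. The other, `COC(=O)C[C:4](C)=[CH2:9]`, is a methyl ester whose carbon chain ends in the double bond C9-C4. The two ends of that double bond differ. C9 is a bare methylene end with two hydrogens and no substituent, while C4 carries two substituents and no hydrogen: a methyl group and a methylene arm leading to the ester group, which puts the ester carbonyl carbon two bonds away from C4. The right side holds one molecule, `COC(=O)C[C@:4]1(C)[C:6](F)(F)[CH2:9]1`. It contains a three-membered ring, and its two fluorines sit on one ring carbon. Two new bonds appear, C6-C9 and C6-C4, both running from the carbene carbon to the two alkene carbons, and C6 now has four bonds. C9-C4 drops to a single bond and is a side of the ring; no bond breaks outright. C4 now bears four different groups and is drawn as a stereocentre with one definite configuration, something the open-chain alkene does not have.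

Both reaction energies are differences between the separate, relaxed molecules of the two sides, product side less reactant side; in this class two molecules become one; the level is B3LYP-D3(BJ)/def2-SVP in the gas phase, for geometries and harmonic frequencies too; each species counts as an ideal gas at 1 atm, 298.15 K. This step's reaction energy is -56.4 kcal/mol in electronic energy and -39.7 kcal/mol in free energy: a correction of +16.7 kcal/mol. By itself the entropy term is +13.9 kcal/mol: of two molecules' translation and rotation only one molecule's is left in the product; the rest of the correction, +2.8 kcal/mol, is zero-point energy and thermal enthalpy. Class aside, over 22,021 computed steps in which two molecules become one, none larger than 28 non-hydrogen atoms, around a median of +18.1 kcal/mol, four in five of the corrections lie from +16.1 kcal/mol to +19.7 kcal/mol; without a class to go by, the estimate is the electronic reaction energy plus 18.1 kcal/mol, give or take 2.0 kcal/mol. That margin comes from the classes counted, most of them cycloadditions, and does not hold for every class: many steps that join two molecules add only about 15 kcal/mol. In this class by itself 134 steps are counted: a median correction of +16.7 kcal/mol, with four in five from +16.1 kcal/mol to +17.2 kcal/mol; this step's own correction lies inside that range. The class's rule gives a further step's reaction energy in free energy as its electronic reaction energy plus 16.7 kcal/mol, give or take 0.6 kcal/mol, that range's farthest reach from its median; it is the correction's spread that the margin measures: how accurate the reaction energy is at this level is another matter. Worked on this step, the rule by the count of molecules gives -38.3 kcal/mol; computed: -39.7 kcal/mol; 1.4 kcal/mol apart, inside the count's margin of 2.0 kcal/mol. The class's rule on this step: -56.4 kcal/mol plus 16.7 kcal/mol gives -39.7 kcal/mol, which is the computed value to the tenth; the nearer estimate is the class's.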